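The path starts at its reactant end, before any bond has started to change, and the reaction it traces is drawn as `CO[C:6]1=[N:1][C@@H:2](C[Si](C)(C)C)[CH2:4]1>>CO[C:6](/[N:1]=[CH:2]/C[Si](C)(C)C)=[CH2:4]`. The step drawn here, read from left to right, is a four-electron ring opening of a 1-azetine.

The reactant, `CO[C:6]1=[N:1][C@@H:2](C[Si](C)(C)C)[CH2:4]1`, is a single neutral molecule built on a four-membered ring of the atoms C6, N1, C2 and C4. Within that ring, C6 carries a double bond to N1, N1 a single bond to C2, C2 a single bond to C4, and C4 a single bond back to C6. C6 bears a methoxy group through its oxygen and carries no hydrogen. N1 bears no group at all: its two neighbours are C6 and C2. C2 is the drawn stereocentre; it bears one hydrogen and a trimethylsilylmethyl group, which places the silicon one carbon away from C2. C4 is a ring methylene with two hydrogens and no other group.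

The product, `CO[C:6](/[N:1]=[CH:2]/C[Si](C)(C)C)=[CH2:4]`, is an open-chain isomer of the reactant, and its backbone runs C4, C6, N1, C2. C4 is now a methylene end doubly bonded to C6. C6 is singly bonded to N1, and N1 is doubly bonded to C2, which carries one hydrogen. The stereocentre at C2 is gone, and the carbon-nitrogen double bond is drawn with C6 and the trimethylsilylmethyl group trans across it.

Setting the two structures side by side gives the changes in the bonds. C4-C2 breaks, and this is the one bond lost. Nothing forms between atoms that were unbonded in the reactant. C4-C6 rises to a double bond. N1-C2 rises to a double bond. C6-N1 drops to a single bond. All four bonds of the ring therefore change, and no hydrogen moves from one atom to another. The methoxy group stays on C6 and the trimethylsilylmethyl group stays on C2 along the whole step.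

Energies are electronic, at B3LYP-D3(BJ)/def2-SVP in the gas phase, counted from the minimum at the reactant end of the path; how far a bond has come means the share made of its change in Wiberg bond order between the path's two ends. This step's barrier is 30.9 kcal/mol and its reaction energy +0.9 kcal/mol. The saddle point in numbers: C4-C2 2.16 Å (bond order 0.54). The 284 steps of its class, computed alike, have a median of 46% for how far the breaking bond has come at the saddle point, and eight of ten lie between 44% and 50%; here it is 48%: this step lies inside that span. Cut in two at their median reaction energy, -6.2 kcal/mol, these steps part so: the more downhill half has its saddle points at a median of 45%, the other half at 47%: in this class the bonds have come less far at the saddle points of the more downhill steps; this step is of the less downhill half. Beside two other classes computed alike, from the most downhill on, each with its median reaction energy and the median of how far the bonds have come at its saddle points: a 1,3-dipolar cycloaddition of an azomethine imine to an alkyne, 57 steps: -58.7 kcal/mol, 24%; a 4 pi electrocyclic ring closure of a pentadienyl cation, 43 steps: -19.5 kcal/mol, 29%; this step's class, 284 steps: -6.2 kcal/mol, 46%. Eight of ten or more of the steps of this step's class keep within 4 points of its median; allow for as much on a next step of the class; less far the more downhill that next step is.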